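Given `CC[N:9]=[N+:5]=[N-:1].COC[C:8](C)=[CH2:3]>>CC[N:9]1[N:5]=[N:1][C@:8](C)(COC)[CH2:3]1`, the forecaster thought of two molecules that would meet end to end. The step drawn here, read from left to right, is a 1,3-dipolar cycloaddition of an azide to an alkene. Partner A is `CC[N:9]=[N+:5]=[N-:1]`, which bears N1, N5 and N9, and partner B is `[CH2:3]=[C:8](C)COC`, which bears C3 and C8.

What can be read off the drawing? N9 carries the ethyl group, and N1 is the terminal nitrogen of the chain N9, N5, N1. C3 is the methylene end of the alkene, and C8 bears a methyl group and the methoxymethyl group. Two bonds form, N9-C3 and N1-C8, and the product holds a five-membered ring of N9, N5, N1, C8 and C3. N9-N5 drops to a single bond, and C3-C8 drops to a single bond.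

Which way should the groups pull? The forecaster judged the methyl and methoxymethyl groups to be mild donors and expected the alkene to be somewhat electron-rich. It reasoned that C3 would be the most nucleophilic carbon and N1 the most electrophilic end of the azide. The forecaster concluded that joining N1 to C8 and N9 to C3 would be a poor electronic match. Placing the new quaternary carbon away from the nitrogen with the ethyl group should still be favourable. The forecaster argued that these two preferences would pull in different directions.

What should that mean for the forming bonds? The forecaster expected them to be of similar length at moderate separations. It expected N1-C8 to be slightly shorter than N9-C3 since the terminal nitrogen should be the more reactive end of the dipole.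

How high should the barrier be, and where should the saddle point lie? The forecaster reasoned that azide additions to plain alkyl alkenes would be intrinsically slow. Extra substitution on C8 should add a small cost, and the weak donor groups should give only slight help. The forecaster pictured the transition state roughly midway between reactants and product.

What height does the calculation reach? The setting, unless another is named: electronic energy, M06-2X/def2-TZVP//B3LYP-D3(BJ)/def2-SVP, the gas phase, with a barrier measured from the complex of the two partners. The climb comes out as a barrier of 25.4 kcal/mol at M06-2X/def2-TZVP//B3LYP-D3(BJ)/def2-SVP in the gas phase, in electronic energy, above the complex of the two partners. The blind forecast of 23.0 kcal/mol for the barrier in electronic energy above the complex of the two partners at M06-2X/def2-TZVP//B3LYP-D3(BJ)/def2-SVP in the gas phase proved 2.4 kcal/mol too low.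

What does the whole step amount to? The two ends of the path are separated by a -24.9 kcal/mol reaction energy at M06-2X/def2-TZVP//B3LYP-D3(BJ)/def2-SVP in the gas phase, in electronic energy, between the minima at the two ends of the path. The path runs in one stage.

Which frontier orbitals lie closest across the two molecules? The calculation places the HOMO of partner A at -7.0 eV at B3LYP-D3(BJ)/def2-SVP and the LUMO of partner A at -0.7 eV at B3LYP-D3(BJ)/def2-SVP. Beside these stand the HOMO of partner B at -7.0 eV at B3LYP-D3(BJ)/def2-SVP and the LUMO of partner B at 0.2 eV at B3LYP-D3(BJ)/def2-SVP. The gap from the HOMO of partner B to the LUMO of partner A at B3LYP-D3(BJ)/def2-SVP, 6.3 eV, is smaller than the gap from the HOMO of partner A to the LUMO of partner B at B3LYP-D3(BJ)/def2-SVP, 7.2 eV.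

How far apart are the reacting atoms at the saddle point? The optimised structure has N9-C3 at 2.15 Å at the transition state. The forecast of 2.25 Å for N9-C3 proved 0.10 Å too long, which counts as a hit. At the other end of the forming ring, the same structure has N1-C8 at 2.18 Å. The forecast of 2.18 Å for N1-C8 proved exactly right, which counts as a hit. N9-C3 at the transition state, 2.15 Å, and N1-C8, 2.18 Å, are about the same. The closed ring has N9-C3 at 1.46 Å at the product end of the path and N1-C8 at 1.50 Å.

How far have the bonds come at that point? By bond order is meant the Wiberg bond order in the IAO basis, by charge the IAO charge, at B3LYP-D3(BJ)/def2-SVP. The two new contacts carry an N9-C3 bond order of 0.33 at the transition state and an N1-C8 bond order of 0.32. Within the partners, the calculation shows an N9-N5 bond order of 1.44, a C3-C8 bond order of 1.53 and an N5-N1 bond order of 2.08. N9-C3 has covered 34% of the way to its product bond order, and N1-C8 has covered 34% of the way to its product bond order. The two forming bonds have made 34% of their change in bond order on average. The blind forecast that the transition state would be central does not hold: the saddle point is early.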